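`O=[C:2]=[N:9]/[C:5](O)=[CH:7]/O`

Bonds C7-C2, C5-C7, C5-N9 and N9-C2 are the ones to be made or rewritten in `O=[C:2]=[N:9]/[C:5](O)=[CH:7]/O>>O=[C:2]1[N:9]=[C:5](O)[C@H:7]1O`. The bonds that change in this step: a carbon-carbon bond forms, a carbon-nitrogen single bond becomes a double bond, a carbon-carbon double bond becomes a single bond and a carbon-nitrogen double bond becomes a single bond; the members of its class, steps that start from one molecule, drawn from a public data set and recomputed here, share this pattern. In the steps of one class the same bonds change and the same ones share an atom; the members have at most 10 non-hydrogen atoms.

The reactant is an open chain, an isocyanate group carried on an enol carbon. C2 is the carbon of the isocyanate group, double-bonded to its terminal oxygen and to N9. N9 is joined to C5 by a single bond. C5 bears a hydroxyl group and is double-bonded to C7, and C7 bears a second hydroxyl group and one hydrogen. The two ends of this carbon-nitrogen-carbon-carbon chain, C2 and C7, are joined as C7-C2 forms. C5-C7 drops to a single bond, C5-N9 rises to a double bond, and N9-C2 drops to a single bond. At the saddle point the reacting atoms C2, N9, C5 and C7 form a ring of four atoms. The product holds a new four-membered ring: C2 is now a ring carbonyl carbon, C5 a ring carbon bearing its hydroxyl group, and C7 a saturated ring carbon bearing hydroxyl and hydrogen, drawn as a stereocentre of one defined configuration.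

The geometries come from B3LYP-D3(BJ)/def2-SVP; the barriers, electronic energies in the gas phase, count from the minimum at the reactant end of the path. Between M06-2X/def2-TZVP and ωB97M-V/def2-TZVP this step's barrier moves by -3.2 kcal/mol: from 33.1 kcal/mol to 29.9 kcal/mol. Of its class 289 steps are computed alike: for them that move has a median of -2.1 kcal/mol, and eight of ten lie between -2.8 kcal/mol and -1.5 kcal/mol: this step lies under the lower end of that span. For a next step of this class computed alike, add the class's median to its barrier at M06-2X/def2-TZVP and allow 0.7 kcal/mol either way for the barrier at ωB97M-V/def2-TZVP: of the steps counted, eight of ten or more bear that out. Taken as it is, this step's barrier at M06-2X/def2-TZVP misses the one at ωB97M-V/def2-TZVP by 3.2 kcal/mol; the sum with the median, 31.0 kcal/mol, is 1.1 kcal/mol off, outside the allowance. This step is itself among the 289 steps counted.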